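Student: How far have the new bonds come at the transition state of this step, and how high does that point stand?

Tutor: Let us begin with the drawing and leave the numbers for later: `c1ccc([N-:9][N+:2]#[C:5]C2CC2)cc1.[CH2:4]=[O:1]>>c1ccc([N:9]2[N:2]=[C:5](C3CC3)[O:1][CH2:4]2)cc1`. The step drawn here, read from left to right, is a 1,3-dipolar cycloaddition of a nitrile imine to a carbonyl group. Partner A is `[C:5](#[N+:2][N-:9]c1ccccc1)C1CC1`, which bears N2, C5 and N9, and partner B is `[CH2:4]=[O:1]`, which bears O1 and C4.

Now read the atoms of partner A along its chain. N9 carries the phenyl ring and a formal negative charge. N2 in the middle carries a formal positive charge. C5 carries the cyclopropyl ring and is joined to N2 by a triple bond. Partner B is a single carbon-oxygen double bond with two hydrogens on C4. The product shows what has to happen. Two bonds form, C5-O1 and N9-C4. O1-C4 drops to a single bond. As drawn, C5-N2 ends as a double bond. The new ring has five atoms, running N9, N2, C5, O1 and C4.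

That leaves several open questions. How long are the new contacts at the saddle point? How far has each bond travelled there? Which partner gives up electrons? What does it cost to bend each partner into shape? And how high is the barrier?

Take the geometry to begin with. The calculation locates a saddle point with a single imaginary frequency of 314i cm-1, and its structure has lengths of 2.17 Å for C5-O1 and 2.09 Å for N9-C4 at the transition state. Set beside these are C5-O1 measuring 1.37 Å at the product end of the path and N9-C4 measuring 1.46 Å.

Lengths alone leave the electronic change open, and here the charges are IAO charges and the bond orders are of Wiberg's kind, in the IAO basis, at B3LYP-D3(BJ)/def2-SVP. The saddle point carries C5-O1 with a bond order of 0.20 at the transition state and N9-C4 with a bond order of 0.36. In terms of progress, C5-O1 stands at 19% of its change in bond order, and N9-C4 stands at 33% of its change in bond order. Across the whole event, the two forming bonds have made 26% of their change in bond order on average. Among the bonds present in the partners, the same structure has C5-N2 with a bond order of 2.20, O1-C4 with a bond order of 1.60 and N2-N9 with a bond order of 1.26.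

Where does this point lie between the two ends? The transition state is early. Is there any stop on the way to the ring? The path has a single stage.

Which way do the electrons go? Partner A has given up 0.20 e of charge at the transition state, and partner B has taken up 0.20 e of charge at the transition state.

Now we turn to energies, and unless something else is named, an energy here is an electronic energy at ωB97M-V/def2-TZVP on geometries from B3LYP-D3(BJ)/def2-SVP in the gas phase and a barrier is counted from the complex of the two partners. Reaching the saddle-point geometry demands 15.7 kcal/mol of electronic energy to distort partner A into its transition-state shape at B3LYP-D3(BJ)/def2-SVP in the gas phase. Next comes 5.1 kcal/mol of electronic energy to distort partner B into its transition-state shape at B3LYP-D3(BJ)/def2-SVP in the gas phase. Against these costs stands an electronic interaction energy of -25.2 kcal/mol between the two distorted partners at the transition state at B3LYP-D3(BJ)/def2-SVP in the gas phase.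

How high, then, is the pass itself? The calculation gives a 6.1 kcal/mol barrier in electronic energy above the complex of the two partners at ωB97M-V/def2-TZVP//B3LYP-D3(BJ)/def2-SVP in the gas phase. And where does the step end? The path closes with a -53.1 kcal/mol reaction energy in electronic energy between the minima at the two ends of the path at ωB97M-V/def2-TZVP//B3LYP-D3(BJ)/def2-SVP in the gas phase.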